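`C[C:5]#[N+:7][O-:1].COC(=O)[C:2](SC)=[CH2:4]`

Two bonds have to be made here: C5-C2 forms between the carbon end of one molecule and the substituted alkene carbon of the other, and O1-C4 forms between the oxygen end of the same molecule and the methylene carbon. No bond breaks as drawn. Two multiple bonds give up order instead: C5-N7 drops to a double bond, and C2-C4 drops to a single bond. The first partner, `C[C:5]#[N+:7][O-:1]`, reacts through a chain of three heavy atoms. C5 carries a methyl group and is triply bonded to N7, and N7 is bonded to O1. The drawing places a positive formal charge on N7 and a negative formal charge on O1, and the molecule as a whole is neutral. The second partner, `COC(=O)[C:2](SC)=[CH2:4]`, has a carbon-carbon double bond with two very different ends. C4 is a bare methylene carbon with two hydrogens and no other group. C2 bears two substituents: a methylthio group, attached through sulfur, and a methyl ester group, attached through its carbonyl carbon. The product, `COC(=O)[C@:2]1(SC)[C:5](C)=[N:7][O:1][CH2:4]1`, contains a five-membered ring with no formal charges. Going round it, the ring runs from C2 to C5, N7, O1 and C4, and then back to C2. The methyl group stays on C5, which is now a ring carbon. C4 is a ring methylene carbon between O1 and C2, and it keeps both of its hydrogens. The methylthio group and the methyl ester group both stay on C2, which now has four bonds to non-hydrogen neighbours and is a stereocentre, drawn as one enantiomer. No hydrogen changes its place anywhere in the reaction.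

As drawn, this reaction is a 1,3-dipolar cycloaddition of a nitrile oxide to an alkene; a card of that class is counted over 48 such reactions that we have computed ourselves, each with a path that joins its two ends; all of them are computed here along the path that bonds the substituted carbon of the alkene to the carbon end of the dipole, pair a nitrile oxide with a 1,1-disubstituted alkene, and vary in the group on the nitrile oxide's carbon and in the group on the acrylate carbon that bears the ester. A barrier counts from the separated molecules; all energies are electronic, at ωB97M-V/def2-TZVP//B3LYP-D3(BJ)/def2-SVP in the gas phase. Eight of ten barriers of the card lie between 9.2 kcal/mol and 14.7 kcal/mol; the median is 11.9 kcal/mol. How far such an estimate carries, the members show: left out in turn and given the median of the others, they are missed by 1.8 kcal/mol on the mean; for 58% of them the estimate lies within two kcal/mol. For this reaction the estimate, the median of the other members, is 11.9 kcal/mol. Its calculated barrier is 9.3 kcal/mol. This barrier lies at the lower edge of the span in which eight of ten of the card's barriers lie. The estimate is 2.6 kcal/mol too high; this miss is larger than the card's mean error, 1.8 kcal/mol. At the saddle point, C5-C2: between 2.20 Å and 2.29 Å in eight of ten of the card's reactions, 2.24 Å by the card's estimate, 2.25 Å in the calculation; O1-C4: between 2.11 Å and 2.25 Å in eight of ten of the card's reactions, 2.20 Å by the card's estimate, 2.08 Å in the calculation. The saddle point is early, judged by how far the bond changes have come.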